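Student: What happens when this bridged compound gives off dinitrogen, and how high is the barrier?

Tutor: Start with what the drawing puts on and next to the reacting atoms: `C[C@@:6]12C[C@@H](C(=O)C(F)(F)F)[C@@H:5]([N:1]=[N:9]1)[N:2]=[N:3]2>>C[C:6]1=[N:9][N:1]=[CH:5][C@H](C(=O)C(F)(F)F)C1.[N:2]#[N:3]`. As drawn, from left to right, this step is a retro-Diels-Alder loss of dinitrogen from the bridged adduct of an azine and an alkene or allene.

The reactant is bicyclic, with C6 and C5 as its two bridgehead carbons. C6 carries a methyl group and C5 carries a hydrogen. Three bridges of two atoms each join these bridgeheads. One bridge is the double-bonded pair N1 and N9, with N1 on C5 and N9 on C6. Another is the double-bonded pair N2 and N3, with N2 on C5 and N3 on C6. The remaining bridge is made of two carbons: a methylene group on C6 and a ring carbon on C5 that carries one hydrogen and a trifluoroacetyl group. Any two bridges and the two bridgeheads make a six-membered ring.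

Two bonds break: C6-N3 and N2-C5. N3-N2 rises to a triple bond in the departing dinitrogen. C6-N9 rises to a double bond, and C5-N1 rises to a double bond, while N1-N9 drops to a single bond. In the product, a single six-membered ring, C6 bears its methyl group on one carbon-nitrogen double bond and C5 bears its hydrogen on the other.

The class here is one where one molecule passes through the saddle point; the barriers stand above the reactant at its lowest located minimum, and B3LYP-D3(BJ)/def2-SVP, gas phase, supplied energies, geometries and harmonic frequencies. Vibrations keep half a quantum each even at absolute zero: the zero-point energy; its change on the way to the saddle point goes into the barrier. In electronic energy the barrier is 9.7 kcal/mol, with zero-point energy 7.9 kcal/mol: this step's correction comes to -1.8 kcal/mol. Four in five of 562 counted steps of the class show a correction from -2.0 kcal/mol to -1.7 kcal/mol, median -1.9 kcal/mol; this step's correction lies inside that range. Expect a further step's barrier with zero-point energy to be its electronic barrier less 1.9 kcal/mol, with a margin of 0.2 kcal/mol, as in at least four of five counted steps of the class. Checked on this step itself: 7.8 kcal/mol from the rule, 7.9 kcal/mol from the calculation, a distance of 0.1 kcal/mol, inside the margin.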